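`[F-:4].C[CH:5](C)[CH2:8][N+:3](C)(C)C`

Notes to self on the fluoride elimination. Bonds that change: F4-H5 forms, H5-C5 breaks, C8-N3 breaks, and C5-C8 rises to a double bond. Whole thing with labels: `[F-:4].C[CH:5](C)[CH2:8][N+:3](C)(C)C>>[FH:4].C[C:5](C)=[CH2:8].C[N:3](C)C`.

Reading the structures. The base is bare fluoride, `[F-]`, carrying the negative charge. The substrate is the ammonium cation `C[CH:5](C)[CH2:8][N+:3](C)(C)C`. N3 holds the positive charge and bears three methyl groups plus the methylene carbon C8. C8 is attached to C5, and C5 carries two methyl groups and the single hydrogen H5. The products are `F`, the alkene `C=C(C)C` and the neutral amine `CN(C)C`. Charges cancel: an anion and a cation go in, three neutral molecules come out. The transition state has the anti shape.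

Questions I want answered while walking along the path. Where does the transition state lie in the stretch in which the bonds change? Does the proton transfer from C5 to F4 run alongside the departure of N3, or is one of them done while the other still waits? Is there any stop on the way? How high is the barrier, and does a second level of theory move it?

Conventions, once. For the bond measures, by bond order is meant the Wiberg bond order in the IAO basis, by charge the IAO charge. For the energies, what follows is electronic energy at B3LYP-D3(BJ)/ma-def2-SVP (with p functions on hydrogen) in a conductor-like polarizable continuum model of acetonitrile wherever nothing else is named, with each barrier counted from the complex of the two partners; the geometries were optimised in that medium too.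

Now the top of the path. Things to look at there: where H5 stands between C5 and F4, and how long the link from C8 to N3 has become. In the calculation, 45% into the stretch of the path in which the bonds change, the electronic energy at B3LYP-D3(BJ)/ma-def2-SVP (with p functions on hydrogen) in a conductor-like polarizable continuum model of acetonitrile stands at 24.1 kcal/mol above the complex of the two partners; F4-H5 is 1.17 Å long (bond order 0.40), H5-C5 is 1.43 Å long (0.39), C8-N3 is 1.99 Å long (0.43). As for the location of the saddle point, the transition state comes at 45% of the stretch of the path in which the bonds change. On its character, judged by how far the bond changes have come, the transition state is central.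

The barrier itself comes out as a 24.1 kcal/mol barrier in electronic energy above the complex of the two partners at B3LYP-D3(BJ)/ma-def2-SVP (with p functions on hydrogen) in a conductor-like polarizable continuum model of acetonitrile. A single-point energy on the same geometry yields a 23.1 kcal/mol barrier in electronic energy above the complex of the two partners at ωB97M-V/def2-TZVP//B3LYP-D3(BJ)/ma-def2-SVP (with p functions on hydrogen) in a conductor-like polarizable continuum model of acetonitrile.

Next the timing question. For the proton hand-over, along the path H5-C5 and F4-H5 change together. For the new bond to fluorine against the leaving amine, along the path F4-H5 and C8-N3 change together. On the matter of a stop along the way, the path runs in one stage.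

Now the product end of the path. Look at whether the former H5 now belongs to F4, what distance separates it from C5, and where N3 stands relative to C8. Near the close of the stretch, 96% into the stretch of the path in which the bonds change, the electronic energy at B3LYP-D3(BJ)/ma-def2-SVP (with p functions on hydrogen) in a conductor-like polarizable continuum model of acetonitrile stands at 12.6 kcal/mol above the complex of the two partners; F4-H5 is 0.97 Å long (bond order 0.64), H5-C5 is 1.91 Å long (0.09), C8-N3 is 2.57 Å long (0.04).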